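What sits on the atoms that have to react? In `[CH:1]#[N+:2][CH2-:3]` the carbon C1 bears one hydrogen and is triply bonded to N2. On the other side of N2 stands C3, a methylene end with the formal negative charge, while N2 has the formal positive charge. Neither end of this molecule bears anything beyond hydrogen. In `C[Si](C)(C)CC[C:9]#[CH:7]` the terminal carbon C7 bears one hydrogen, and C9 bears a chain that ends in a trimethylsilyl group. The silicon touches no reacting atom: two methylene groups stand between it and C9.

What has to be known next is which end of one molecule meets which end of the other. There are two pairings. On path 2, drawn as `[CH:1]#[N+:2][CH2-:3].C[Si](C)(C)CC[C:9]#[CH:7]>>C[Si](C)(C)CC[C:9]1=[CH:7][CH2:3][N:2]=[CH:1]1`, C1-C9 and C3-C7 form. On path 1, drawn as `[CH:1]#[N+:2][CH2-:3].C[Si](C)(C)CC[C:9]#[CH:7]>>C[Si](C)(C)CC[C:9]1=[CH:7][CH:1]=[N:2][CH2:3]1`, C1-C7 and C3-C9 form. Each product as drawn has a five-membered ring. In both products N2 is doubly bonded to C1 and singly bonded to C3, and C7 and C9 are joined by a double bond. The chain remains on C9, which lies next to C1 in the product of path 2 and next to C3 in the product of path 1.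

Can the drawn structures alone supply a reason to choose between these pairings? The forecaster reasoned that C1 would have the largest coefficient in the occupied orbital of the dipole. The forecaster reasoned that the chain would polarize the triple bond and would leave the larger coefficient on C7. The forecaster argued that the dipole would be electron rich and that the alkyne would be nearly neutral. It reasoned that the occupied orbital of the dipole and the empty orbital of the alkyne would govern the reaction, and that the best overlap would pair C1 with C7. The forecaster expected that path 1 would have the lower barrier.

Unless something else is named, an energy here is an electronic energy at ωB97M-V/def2-TZVP on geometries from B3LYP-D3(BJ)/def2-SVP in the gas phase, and a barrier is counted from the separated molecules. The blind forecast that path 1 would have the lower barrier does not hold: the barrier in electronic energy above the separated molecules at ωB97M-V/def2-TZVP//B3LYP-D3(BJ)/def2-SVP in the gas phase on path 2, 9.5 kcal/mol, and that on path 1, 10.3 kcal/mol, are about the same.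

What stands behind these two barriers? The place to look is the geometry of the two saddle points. The optimised structures show 2.46 Å for C1-C9 and 2.43 Å for C3-C7 at the transition state of path 2, beside 2.44 Å for C1-C7 and 2.45 Å for C3-C9 at the transition state of path 1.

A distance alone leaves a question open: how much of each new bond exists at that separation? The bond orders are of Wiberg's kind, in the IAO basis, at B3LYP-D3(BJ)/def2-SVP. C1-C9 has made 19% of its change in bond order at the transition state of path 2, and C3-C7 has made 22% of its change in bond order. C1-C7 has made 20% of its change in bond order at the transition state of path 1, and C3-C9 has made 21% of its change in bond order.

Does one forming bond outpace its partner on either path? C3-C7 and C1-C9 are about equally far along at the transition state of path 2, and C3-C9 and C1-C7 are about equally far along at the transition state of path 1.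

And where do the two saddle points stand on the way from the separate molecules to the rings? In the calculation, the transition state is early in both paths.

How wide, then, is the gap between the two barriers? The barrier in electronic energy above the separated molecules at ωB97M-V/def2-TZVP//B3LYP-D3(BJ)/def2-SVP in the gas phase of path 1 and that of path 2 lie 0.8 kcal/mol apart, which counts as about the same. On this evidence, path 2 and path 1 lie too close to name a winner.

What of the other end of each path, where the two rings differ in the position of the chain? The reaction energy in electronic energy between the separate, relaxed molecules of the two sides at ωB97M-V/def2-TZVP//B3LYP-D3(BJ)/def2-SVP in the gas phase on path 2, -94.1 kcal/mol, is higher than that on path 1, -95.9 kcal/mol.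

One check remains for a sceptic: the barriers can also be read at the level that supplied the geometries. There, the barrier in electronic energy above the separated molecules at B3LYP-D3(BJ)/def2-SVP in the gas phase on path 2, 7.4 kcal/mol, and that on path 1, 8.0 kcal/mol, are about the same.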